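Two methyl groups sit on one end of the ketene, and an isopropyl group sits next to the aldehyde carbon: `C[C:8](C)=[C:3]=O.CC(C)[CH:7]=[O:1]>>CC(C)[C@@H:7]1[C:8](C)(C)[C:3](=O)[O:1]1`. In the ketene, C8 carries both methyl groups and is double-bonded to C3. C3 carries only that double bond and a second double bond to its own oxygen, so these two carbons hold no hydrogen at all. In the aldehyde, C7 carries one hydrogen, the isopropyl group and a double bond to O1. Those are the four atoms to watch, two from each partner.

Now walk round the product. Start at C7, which still has its hydrogen and its isopropyl group. Its next neighbour is C8, with the two methyl groups. From C8 the chain goes on to C3, which keeps the double bond to its own oxygen, then to O1, and O1 is bonded back to C7. The product is a beta-lactone, and its ring has four atoms.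

So two bonds form. C8-C7 forms between the two carbons and C3-O1 forms between the ketene carbon and the aldehyde oxygen, in the same step. C8-C3 drops to a single bond, and C7-O1 drops to a single bond. Nothing leaves: every atom of both partners ends up in the product. C8 now has four carbon neighbours, and the two methyl groups are on the ring atom bonded to the one with the isopropyl group. C7 is the one stereocentre as drawn.

No structure was relaxed in a solvent: each number there rests on single points at the gas-phase geometries and is set against the gas phase; energies are electronic, at B3LYP-D3(BJ)/def2-SVP, the barrier counted from the complex of the two partners; 0.5 kcal/mol or less counts as about the same. For this step the calculation gives a barrier of 26.4 kcal/mol in the gas phase. Acetonitrile lowers the barrier by 1.1 kcal/mol in the conductor-like model and lowers it by 1.1 kcal/mol in SMD. Toluene lowers the barrier by 0.5 kcal/mol in the conductor-like model and lowers it by 0.4 kcal/mol in SMD: both count as about the same as in the gas phase. Of the two solvents in the conductor-like model, acetonitrile gives the lower barrier, by 0.6 kcal/mol. The charges are IAO charges. The labelled atoms are C8 and C3 of the ketene and C7 and O1 of the aldehyde; at them, C8-C7 and C3-O1 are new bonds, and C8-C3 and C7-O1 each drop to a single bond. Signs aside, the labelled atoms bear about as much charge at the transition state as at the reactant end of the path. Of every 100 steps computed alike whose labelled atoms bear about as much charge, signs aside, at the transition state, acetonitrile in the conductor-like model lowers the barrier in 51, leaves it about the same in 33 and raises it in 16: this step is one of the 51 with the lower barrier; in SMD acetonitrile lowers this step's barrier.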